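In `C[S@:2](=[O:3])[S:7][CH2:1]c1cccc(C#N)c1>>C[S:2][OH:3].N#Cc1cccc([CH:1]=[S:7])c1`, the methylene carbon C1 bears H1, a second hydrogen and a benzene ring with a cyano group meta to C1. Its remaining bond goes to S7, which is joined to S2. S2 bears a methyl group and a double bond to O3.

The step drawn here, read from left to right, is a syn elimination of a thiosulfinate over five centres, giving a thiocarbonyl compound and a sulfenic acid.

Which bonds change between the named atoms? H1 passes from C1 to O3: H1-C1 breaks and H1-O3 forms. S7-S2 breaks in the same step. C1-S7 rises to a double bond, and S2-O3 drops to a single bond. At the saddle point, the reacting atoms H1, C1, S7, S2 and O3 form a ring of five atoms.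

What is new in the products? In the sulfenic acid `C[S:2][OH:3]`, O3 now bears the former H1. In the thiocarbonyl compound `N#Cc1cccc([CH:1]=[S:7])c1`, S7 is a terminal sulfur double-bonded to C1.

The geometries come from B3LYP-D3(BJ)/def2-SVP; the barriers, electronic energies in the gas phase, count from the reactant at its lowest located minimum.

13.0 kcal/mol at B3LYP/def2-SVP, 15.0 kcal/mol at B3LYP-D3(BJ)/def2-SVP: this step's barrier moves by +2.0 kcal/mol between the two. In its class 96 steps are computed alike, median move +0.7 kcal/mol; between +0.1 kcal/mol and +1.9 kcal/mol fall eight of ten moves: this step lies over the upper end of that span. The class moves by +0.7 kcal/mol in the median, by less than its allowance; on a single step the median may help or not; for a next step computed alike expect the barrier at B3LYP-D3(BJ)/def2-SVP within 1.2 kcal/mol of its barrier at B3LYP/def2-SVP plus the class's median: it held in eight of ten or more of these steps. The bare distance between this step's two barriers is 2.0 kcal/mol; the sum with the median is 13.7 kcal/mol, 1.3 kcal/mol the distance left: outside the allowance. This step is itself among the 96 steps counted. The def2-SVP basis is too small for the bonds of oxidised sulfur. B3LYP-D3(BJ)/def2-SVP puts this step's barrier too low: on the same geometries ωB97M-V/def2-TZVP gives 25.0 kcal/mol.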